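Start with what sits at the reacting atoms in `[CH:7]#[N+:1][CH2-:6].C=CC(=O)[CH:4]=[CH2:8]>>C=CC(=O)[C@@H:4]1[CH2:6][N:1]=[CH:7][CH2:8]1`: C4 carries one hydrogen and the carbonyl carbon, and C8, its double-bond neighbour, is a methylene end. The step drawn here, read from left to right, is a 1,3-dipolar cycloaddition of a nitrile ylide to an alkene.

The ylide, `[CH:7]#[N+:1][CH2-:6]`, is a chain of three heavy atoms: C7, N1, C6. C7 holds a single hydrogen and is triply bonded to N1, N1 has the formal positive charge, and C6 is a methylene carbon with the formal negative charge. Neither end has a substituent, just hydrogens. The alkene partner, `C=CC(=O)[CH:4]=[CH2:8]`, is a ketone with a vinyl group on each side of the carbonyl. The vinyl group made of C4 and C8 is the one that reacts; the carbonyl group and the other vinyl group reach the product as they are drawn in the reactant.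

Two bonds form. C7-C8 joins the ylide's hydrogen-bearing end to the methylene end of the alkene, and C6-C4 joins the ylide's methylene carbon to the carbon that bears the carbonyl. C8-C4 drops to a single bond, and the ylide's triple bond is drawn as a double bond in the product.

What is new in the product, `C=CC(=O)[C@H:4]1[CH2:8][CH:7]=[N:1][CH2:6]1`, is a five-membered ring of four carbons and one nitrogen. The formal charges are gone and N1 bears no hydrogen. C4 now bears its hydrogen, the carbonyl carbon, C6 and C8, and it is a stereocentre, drawn with one configuration. C6 and C8 are ring methylene carbons, and C7 keeps its one hydrogen.

Geometries from B3LYP-D3(BJ)/def2-SVP; on them electronic energies in the gas phase, barriers from the complex of the two partners. The barriers here count from the complex to which the two molecules first bind: at B3LYP-D3(BJ)/def2-SVP it lies 6.0 kcal/mol below them, and from them the barrier would read -4.4 kcal/mol, a negative number. One caution: in a basis of this size each partner borrows the other's basis functions once the two are close, which lowers the complex and the transition state by a few kcal/mol against the separated molecules (basis-set superposition). Between B3LYP-D3(BJ)/def2-SVP and B3LYP-D3(BJ)/def2-TZVP this step's barrier moves by +0.1 kcal/mol: from 1.6 kcal/mol to 1.7 kcal/mol. Over 193 steps of the class, computed alike, that change has a median of +0.3 kcal/mol; its middle eight tenths run from -0.3 kcal/mol to +0.7 kcal/mol: this step lies inside that span. Between B3LYP-D3(BJ)/def2-SVP and B3LYP-D3(BJ)/def2-TZVP the class's median move is small, +0.3 kcal/mol: on a next step of this class computed alike it is the allowance that counts: 0.6 kcal/mol around the barrier at B3LYP-D3(BJ)/def2-SVP with the median added, as in eight of ten or more of these steps. This step's own sum, 1.9 kcal/mol, misses its barrier at B3LYP-D3(BJ)/def2-TZVP by 0.2 kcal/mol: within the allowance; with nothing added the two barriers lie 0.1 kcal/mol apart; this step is itself among the 193 steps counted.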